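The bonds to settle: in `C[C:7]#[N+:8][CH-:2]/[C:4](C)=[C:5](/c1ccoc1)[CH3:10]>>C/[CH:7]=[N:8]/[CH:2]=[C:4](/C)[C:5](c1ccoc1)=[CH2:10]`, H10-C10 breaks and H10-C7 forms. H10 leaves the methyl carbon C10 and lands on the nitrile carbon C7.

The step drawn here, read from left to right, is a [1,6] shift of hydrogen from a methyl group, cis to the dipole on the far carbon of the vinyl group, to the nitrile carbon of a C-vinyl nitrile ylide, giving a 2-azatriene.

Now I walk the chain between those two carbons. C10 gives up a hydrogen and stays on C5 as a methylene end, so C10-C5 rises to a double bond. C5-C4 drops to a single bond. C4-C2 rises to a double bond. The formal charges on N8 and C2 are gone in the drawn product, which is neutral. C7 is doubly bonded to N8 there and carries H10. The furan ring on C5 is drawn alike on both sides.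

That leaves me one saddle point to deal with. How high is it? Which number do I call the barrier, when the same saddle point can be quoted in several kinds of energy? How far does each kind move that number?

I fix my ground now: what follows is electronic energy at ωB97M-V/def2-TZVP on geometries from B3LYP-D3(BJ)/def2-SVP in the gas phase, with each barrier counted from the minimum at the reactant end of the path, wherever nothing else is named. The saddle point presents a barrier of 12.5 kcal/mol in electronic energy above the minimum at the reactant end of the path at ωB97M-V/def2-TZVP//B3LYP-D3(BJ)/def2-SVP in the gas phase. That is my reference.

Zero-point energy is my next rung. I write down a barrier of 10.3 kcal/mol in electronic energy with zero-point energy above the minimum at the reactant end of the path at ωB97M-V/def2-TZVP//B3LYP-D3(BJ)/def2-SVP in the gas phase. At B3LYP-D3(BJ)/def2-SVP in the gas phase, electronic energy with zero-point energy in place of electronic energy lowers the barrier, counted from the minimum at the reactant end of the path, by 2.2 kcal/mol.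

The enthalpy of activation is the difference in enthalpy between the saddle point and the reactant minimum, which means electronic energy plus zero-point energy plus the thermal energy and the pressure-volume term. I take that kind now, and the step shows a barrier of 9.4 kcal/mol in enthalpy above the minimum at the reactant end of the path at ωB97M-V/def2-TZVP//B3LYP-D3(BJ)/def2-SVP in the gas phase. At B3LYP-D3(BJ)/def2-SVP in the gas phase, enthalpy in place of electronic energy lowers the barrier, counted from the minimum at the reactant end of the path, by 3.1 kcal/mol.

Free energy comes next, with every mode harmonic. I note a barrier of 11.6 kcal/mol in free energy (harmonic, 1 atm) above the minimum at the reactant end of the path at ωB97M-V/def2-TZVP//B3LYP-D3(BJ)/def2-SVP in the gas phase. At B3LYP-D3(BJ)/def2-SVP in the gas phase, free energy (harmonic, 1 atm) in place of electronic energy moves the barrier, counted from the minimum at the reactant end of the path, by 0.9 kcal/mol: the two values count as about the same.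

Then I change the treatment of the low modes. The step now carries a barrier of 11.2 kcal/mol in free energy (low modes after Grimme, 1 atm) above the minimum at the reactant end of the path at ωB97M-V/def2-TZVP//B3LYP-D3(BJ)/def2-SVP in the gas phase. At B3LYP-D3(BJ)/def2-SVP in the gas phase, free energy (low modes after Grimme, 1 atm) in place of electronic energy lowers the barrier, counted from the minimum at the reactant end of the path, by 1.3 kcal/mol.

The standard state is the last thing I change. The harmonic treatment gives a barrier of 11.6 kcal/mol in free energy (harmonic, 1 M) above the minimum at the reactant end of the path at ωB97M-V/def2-TZVP//B3LYP-D3(BJ)/def2-SVP in the gas phase. The low-mode treatment gives a barrier of 11.2 kcal/mol in free energy (low modes after Grimme, 1 M) above the minimum at the reactant end of the path at ωB97M-V/def2-TZVP//B3LYP-D3(BJ)/def2-SVP in the gas phase.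

Where does the step lead? The step has a reaction energy that comes to -20.0 kcal/mol in electronic energy between the minima at the two ends of the path at B3LYP-D3(BJ)/def2-SVP in the gas phase. The step has a reaction energy that comes to -26.2 kcal/mol in electronic energy between the minima at the two ends of the path at ωB97M-V/def2-TZVP//B3LYP-D3(BJ)/def2-SVP in the gas phase.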